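Student: Which atoms of the diene and of the thiocarbonyl partner react in this step, and what does each of them carry?

Tutor: Let us begin with the drawing: `Br[C:3]([CH:7]=[CH2:4])=[CH2:1].C[C:2](C1CC1)=[S:5]>>C[C@:2]1(C2CC2)[CH2:4][CH:7]=[C:3](Br)[CH2:1][S:5]1`.

As drawn, from left to right, this step is a hetero-Diels-Alder reaction of a diene with a thiocarbonyl compound.

The diene `[CH2:4]=[CH:7][C:3](=[CH2:1])Br` is a chain of four carbons, C1, C3, C7 and C4, with one double bond between C3 and C1 and another between C4 and C7. Its two ends, C1 and C4, are methylene ends. Bromine sits on C3, right next to the reacting atom C1, and C7 carries one hydrogen. The partner `C[C:2](=[S:5])C1CC1` has a double bond between C2 and S5, and C2 bears a methyl group and a cyclopropyl group. The new bond C4-C2 links one end of the diene to the partner's carbon, and the new bond C1-S5 links the other end to its sulfur. C2-S5 drops to a single bond. C4-C7 drops to a single bond. C3-C1 drops to a single bond. C7-C3 rises to a double bond. The product `C[C@:2]1(C2CC2)[CH2:4][CH:7]=[C:3](Br)[CH2:1][S:5]1` has a new six-membered ring holding one sulfur atom, and C2 now bears methyl, cyclopropyl, S5 and C4.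

One level throughout, B3LYP-D3(BJ)/def2-SVP, gas phase, geometries and harmonic frequencies included; in this class two molecules meet at the saddle point; each barrier is taken from the separated molecules. The energy that vibrations keep at absolute zero, the zero-point energy, differs between starting point and saddle point: that difference is added to the electronic barrier. This step's barrier: 8.7 kcal/mol in electronic energy, 10.1 kcal/mol with zero-point energy; the correction is +1.4 kcal/mol. Four in five corrections among 148 counted steps of this class fall between +0.9 kcal/mol and +1.8 kcal/mol; the median is +1.4 kcal/mol; the step told here lies inside that range. A margin of 0.5 kcal/mol around the electronic barrier plus 1.4 kcal/mol took in at least four in five of these steps: keep it for a further step. Here: 10.1 kcal/mol by the sum, 10.1 kcal/mol by the calculation: 0.0 kcal/mol apart, inside the margin.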